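`O=c1o[cH:9][cH:7][c:4](C(F)(F)F)[cH:6]1.FC(F)(F)[C:5]#[CH:1]>>O=C1O[C@H:9]2[CH:7]=[C:4](C(F)(F)F)[C@@H:6]1[C:5](C(F)(F)F)=[CH:1]2`

`O=c1o[cH:9][cH:7][c:4](C(F)(F)F)[cH:6]1.[CH:5]#[CH:1]>>O=C1O[C@@H:9]2[CH:7]=[C:4](C(F)(F)F)[C@H:6]1[CH:5]=[CH:1]2`

The pair shown is made of two reactions of a single class: from left to right as drawn, a Diels-Alder reaction of a 2-pyrone with an alkyne each time.

Both the trifluoromethyl member and the hydrogen member have the same molecule on the left-hand side, `O=c1o[cH:9][cH:7][c:4](C(F)(F)F)[cH:6]1`: a six-membered ring of the ring oxygen, the carbonyl carbon, C6, C4, C7 and C9, with a trifluoromethyl group on C4. Its partner is an alkyne with C5 triple-bonded to C1: `FC(F)(F)[C:5]#[CH:1]` in the trifluoromethyl member, `[CH:5]#[CH:1]` in the hydrogen member. The right-hand side of each reaction is one molecule: `O=C1O[C@H:9]2[CH:7]=[C:4](C(F)(F)F)[C@@H:6]1[C:5](C(F)(F)F)=[CH:1]2` for the trifluoromethyl member, `O=C1O[C@@H:9]2[CH:7]=[C:4](C(F)(F)F)[C@H:6]1[CH:5]=[CH:1]2` for the hydrogen member.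

The right-hand side has two bonds that the left-hand side lacks, and they are the same two in both members: C6-C5 and C9-C1. These tie the two alkyne carbons to the ring, and C6 and C9 become the bridgeheads of a bridged two-ring skeleton. No bond between two atoms is gone. C5-C1 is triple on the left and double on the right. In the ring as drawn, C6-C4 and C7-C9 each drop to a single bond, and C4-C7 rises to a double bond.

The one group that is changed is the group on C5: a trifluoromethyl group in the trifluoromethyl member, a hydrogen atom in the hydrogen member. On both sides it sits directly on an atom whose bonds change. On the left that atom is an alkyne carbon. On the right it is a carbon of the C5-C1 double bond, with C6 as its new neighbour.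

The four reaction energies are electronic energies, computed at B3LYP-D3(BJ)/def2-SVP; either member's reaction energy is a difference between the separate, relaxed molecules of the two sides: right-hand side less left-hand side; in the solvent model no structure is relaxed again: reactants and products stand as optimised in the gas phase; two reaction energies within 1.0 kcal/mol of each other are too close to call; otherwise the more negative one is named as the lower.

The reaction energies in the gas phase are -45.4 kcal/mol (the trifluoromethyl member) and -40.4 kcal/mol (the hydrogen member): a difference of 5.0 kcal/mol, and the trifluoromethyl member lies lower.

For the reaction energy in a conductor-like polarizable continuum model of toluene the calculation returns -45.2 kcal/mol for the trifluoromethyl member and -39.5 kcal/mol for the hydrogen member; the two differ by 5.7 kcal/mol, with the trifluoromethyl member the lower.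

The difference, the hydrogen member's reaction energy less the trifluoromethyl member's, is itself a reaction energy: that of a formal exchange, the hydrogen member's reaction run forwards and the trifluoromethyl member's run backwards.

The shifts from the gas phase to the conductor-like model of toluene are +0.2 kcal/mol (the trifluoromethyl member) and +0.9 kcal/mol (the hydrogen member); the difference between the two changes by 0.7 kcal/mol, from +5.0 kcal/mol to +5.7 kcal/mol.

For 533 pairs from 315 reactions of the class, this change of medium shifts a reaction energy by 1.1 kcal/mol and the difference within a pair by 0.3 kcal/mol, median sizes; in eight pairs out of ten the difference changes by at most 0.5 kcal/mol; a lower member can be named in the gas phase in 414 pairs: in the conductor-like model of toluene the same member is lower in 395, the other in none, and the call is too close in 19; this pair is part of that count.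

In the case of one more pair from this class, the difference in the gas phase serves as the estimate in the conductor-like model of toluene, to within 0.5 kcal/mol eight times out of ten; of the 414 ranked pairs the ranking survives in 395; for a single reaction energy the median shift is 1.1 kcal/mol, two times the difference's 0.3 kcal/mol or more; agreement between the two settings is counted; the accuracy of the continuum model is a separate matter.

Carried over unchanged, this pair's difference would be off by 0.7 kcal/mol, outside the 0.5 kcal/mol allowed; in the gas phase as in the conductor-like model of toluene, the lower reaction energy belongs to the trifluoromethyl member.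

How often such an estimate holds was counted on some computed cases of the class; for further cases it may hold less often.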